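Question: what barrier stands before the step `O=[S@:6]1[O:9][CH2:5][CH:3]=[CH:7][C@@H:1]1c1ccccc1Cl>>O=[S:6]=[O:9].Clc1ccccc1/[CH:1]=[CH:7]\[CH:3]=[CH2:5]`, and what does its transition state look like?

Seeing the structures, the forecaster reasoned that the ring would open in one concerted move, with C1-S6 and C5-O9 breaking in the same step. The forecaster expected six electrons to run round a cycle and no intermediate to form.

The drawing supports a plain reading of the atoms. The ring of the reactant has six members: S6, O9, C5, C3, C7 and C1. S6 carries a second oxygen outside the ring, C5 is a methylene carbon, C3 and C7 share the double bond of the ring, and C1 bears the ortho-chlorophenyl group. C1-S6 and C5-O9 break. C1-C7, C3-C5 and O9-S6 each rise to a double bond, and C7-C3 drops to a single bond. The products are sulfur dioxide, holding S6 and O9, and a diene running through C1, C7, C3 and C5 with the aryl group still on C1.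

As drawn, from left to right, this step is a retro-hetero-Diels-Alder loss of sulfur dioxide from a sultine to a diene.

The forecaster argued that the driving force would lie in forming sulfur dioxide and a conjugated diene extended into the benzene ring on C1. The forecaster judged the height of the barrier from how readily it recalled rings of this kind opening. The forecaster reasoned that the aryl group would support partial positive or radical character at C1 as C1-S6 stretched. The forecaster thought of a carbon-sulfur bond as the longer and weaker partner beside a carbon-oxygen bond. The forecaster concluded that C1-S6 would stretch further than C5-O9 at the transition state. The forecaster reasoned that the step would release energy, but that the bonds would have to lengthen before the conjugation of the diene was established. The transition state was then expected to lie midway along the path.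

Now to the calculation, and to the energies. As to the convention, the level is ωB97M-V/def2-TZVP//B3LYP-D3(BJ)/def2-SVP in the gas phase and the energies are given in free energy (harmonic, 1 atm), unless something else is named; a barrier is counted from the reactant at its lowest located minimum. The transition state computed for this step is the endo one. For the step as a whole the calculation arrives at a reaction energy in free energy (harmonic, 1 atm) between the separate, relaxed molecules of the two sides at ωB97M-V/def2-TZVP//B3LYP-D3(BJ)/def2-SVP in the gas phase that comes to -7.7 kcal/mol. The climb to the transition state comes out as a barrier of 28.4 kcal/mol in free energy (harmonic, 1 atm) above the reactant at its lowest located minimum at ωB97M-V/def2-TZVP//B3LYP-D3(BJ)/def2-SVP in the gas phase. The blind forecast of 22.0 kcal/mol for the barrier in free energy (harmonic, 1 atm) above the reactant at its lowest located minimum at ωB97M-V/def2-TZVP//B3LYP-D3(BJ)/def2-SVP in the gas phase lies 6.4 kcal/mol under the calculated value.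

The geometry comes next, starting from the two breaking bonds in the ring. The optimised reactant has C1-S6 measuring 1.90 Å at the reactant end of the path and C5-O9 measuring 1.43 Å. The saddle point has C1-S6 measuring 2.44 Å at the transition state. The forecast of 2.45 Å for C1-S6 is 0.01 Å longer than the calculated value and counts as a hit. On the oxygen side of the ring, the same structure shows C5-O9 measuring 1.89 Å. The forecast of 2.10 Å for C5-O9 is 0.21 Å longer than the calculated value.

The bonding itself is the remaining question. For this part, charges are IAO charges and bond orders are Wiberg bond orders in the IAO basis, at B3LYP-D3(BJ)/def2-SVP. The bond order of C5-O9 at the transition state, 0.46, is larger than that of C1-S6, 0.32. Along the carbon chain of the coming diene, the saddle point carries a C1-C7 bond order of 1.34 at the transition state, a C3-C5 bond order of 1.36 and a C7-C3 bond order of 1.49. Between sulfur and the ring oxygen stands an O9-S6 bond order of 1.10. Among the charges, the path has O9 with a charge of -0.56 e at the reactant end of the path, then O9 with a charge of -0.66 e at the transition state. For the sulfur atom, the same two points give S6 with a charge of 1.23 e at the reactant end of the path, then S6 with a charge of 1.24 e at the transition state.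

How far has the step come at the saddle point? C1-S6 has made 62% of its change in bond order, and C5-O9 has made 53% of its change in bond order. The two breaking bonds have made 57% of their change in bond order on average, and the structure has a synchronicity of 0.92 at the transition state. As to its position on the path, the blind forecast that the transition state would be central holds: the transition state is central.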